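`C[C:2]#[N+:3][N-:7]c1ccccc1.c1csc([C:6]#[CH:9])c1>>C[c:2]1[n:3][n:7](-c2ccccc2)[c:6](-c2cccs2)[cH:9]1`

`C[C:2]#[N+:3][N-:7]c1ccccc1.CCO[C:6]#[CH:9]>>CCO[c:6]1[n:7](-c2ccccc2)[n:3][c:2](C)[cH:9]1`

Taken from left to right as drawn, the one reaction is a 1,3-dipolar cycloaddition of a nitrile imine to an alkyne and so is the other.

The left-hand side of both reactions has the same nitrile imine, `C[C:2]#[N+:3][N-:7]c1ccccc1`: C2 carries a methyl group and is triply bonded to N3, N3 is bonded to N7, and N7 carries a phenyl group. N3 bears the formal positive charge and N7 the formal negative charge. The second molecule on the left is a terminal alkyne with the triple bond C9-C6, where C9 carries a hydrogen atom and C6 carries the group that varies. In the 2-thienyl member this alkyne is `c1csc([C:6]#[CH:9])c1`, and in the ethoxy member it is `CCO[C:6]#[CH:9]`. The right-hand side of each reaction is a single uncharged molecule with a five-membered ring of C2, N3, N7, C6 and C9: `C[c:2]1[n:3][n:7](-c2ccccc2)[c:6](-c2cccs2)[cH:9]1` in the 2-thienyl member and `CCO[c:6]1[n:7](-c2ccccc2)[n:3][c:2](C)[cH:9]1` in the ethoxy member. The ring has two bonds that the left-hand side lacks: C2-C9 forms and N7-C6 forms. The triple bonds C2-N3 and C9-C6 are gone, while each of these two atom pairs stays bonded within the ring. The one changed group is the substituent on C6: a 2-thienyl group, attached through a ring carbon, in the 2-thienyl member, and an ethoxy group, attached through oxygen, in the ethoxy member. On both sides this group sits directly on C6, an atom whose bonds change: on the left at the substituted end of the triple bond, on the right at the ring position between N7 and C9.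

A reaction energy is, for both members, the difference between the separate, relaxed molecules of the two sides, left-hand side subtracted from right-hand side; two reaction energies within 1.0 kcal/mol of each other are too close to call; otherwise the more negative one is named as the lower; reactants and products keep their gas-phase structures, and the solvent model is applied to these in a single-point calculation; only the medium changes; the reaction energies stay electronic and at B3LYP-D3(BJ)/def2-SVP. The reaction energies in the gas phase are -104.9 kcal/mol (the 2-thienyl member) and -113.5 kcal/mol (the ethoxy member); the two differ by 8.6 kcal/mol, with the ethoxy member the lower. The 2-thienyl member's reaction energy in a conductor-like polarizable continuum model of acetonitrile amounts to -101.5 kcal/mol, the ethoxy member's to -109.9 kcal/mol; the two differ by 8.4 kcal/mol, with the ethoxy member the lower. Subtracting the 2-thienyl member's reaction energy from the ethoxy member's gives the energy of a formal exchange: the ethoxy member's reaction forwards, the 2-thienyl member's backwards. From the gas phase to the conductor-like model of acetonitrile, +3.4 kcal/mol is the shift of the 2-thienyl member's reaction energy and +3.6 kcal/mol that of the ethoxy member's; the difference was -8.6 kcal/mol and becomes -8.4 kcal/mol: a change of 0.2 kcal/mol. Within the class (114 counted pairs from 136 reactions), signs aside, the median is 1.3 kcal/mol for a reaction energy's shift and 0.6 kcal/mol for a difference's change, and 1.2 kcal/mol bounds the change in eight pairs out of ten; for the 87 pairs that can be ranked in the gas phase, the ranking in the conductor-like model of acetonitrile is the same in 80, reversed in none and too close to call in 7; this pair is part of that count. Given a further pair from this class, no correction is applied: the difference in the gas phase is taken over in the conductor-like model of acetonitrile, and eight times out of ten that misses by 1.2 kcal/mol or less; in 80 of the 87 ranked pairs the lower member stays the same; single reaction energies are shifted at least twice as much, 1.3 kcal/mol against 0.6 kcal/mol in the median; the accuracy of the continuum model is not what these counts test. Held against that rule, this pair's difference changes by 0.2 kcal/mol, within the rule's 1.2 kcal/mol; in the gas phase as in the conductor-like model of acetonitrile, the lower reaction energy belongs to the ethoxy member.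

How often such an estimate holds was counted on some computed cases of the class; for further cases it may hold less often.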